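Look around the reacting atoms and you find a ring carbon, an oxygen and a silicon, all on one carbon: `COc1ccc([C:3](=[O:9])[SiH:8](C)C)cc1>>COc1ccc([C:3][O:9][SiH:8](C)C)cc1`. As drawn, from left to right, this step is a 1,2-shift of silicon from carbon to oxygen in an acylsilane. What do you see on C3 in the reactant? It has three neighbours: O9 by a double bond, Si8 by a single bond, and a carbon of a benzene ring. That ring carries a methoxy group para to C3. And on Si8? Beside C3 you count two methyl groups and one hydrogen. Now turn to the product. What has C3 become? You find it with two neighbours, the ring carbon and O9, and it bears no hydrogen: a carbene carbon as drawn. O9 stands between C3 and Si8. Which bonds differ between the two drawings? The Si8-O9 bond forms, the Si8-C3 bond breaks, and C3-O9 drops to a single bond. A solvent model enters by single points alone, on the geometries optimised in the gas phase; every barrier here is an electronic energy at B3LYP-D3(BJ)/def2-SVP; each barrier stands above the reactant at its lowest located minimum. The barrier of this step is 35.0 kcal/mol in the gas phase, 35.9 kcal/mol in a conductor-like polarizable continuum model of acetonitrile: a change of +0.9 kcal/mol. Taking the 105 counted steps of the class together, eight of ten shifts lie from +0.2 kcal/mol to +1.7 kcal/mol, around a median of +1.0 kcal/mol; this step belongs to those counted and lies within that span. For a further step that belongs to this class, the class's rule gives that step's barrier in the conductor-like model of acetonitrile as the one in the gas phase plus 1.0 kcal/mol, plus or minus 0.8 kcal/mol, the span's greatest distance from the median; the margin takes up the spread of the shift: how near a continuum model comes to a real solvent is another matter; the margin of this class is larger than half of its median shift (0.8 kcal/mol against 1.0 kcal/mol): in eight of ten counted steps the barrier shifts the same way, by +0.2 kcal/mol at one end and +1.7 kcal/mol at the other. Taking this step as the case, 35.0 kcal/mol plus 1.0 kcal/mol is 36.0 kcal/mol, and the calculation in the conductor-like model of acetonitrile has 35.9 kcal/mol, so that 0.1 kcal/mol lies between the two, inside the margin; without the 1.0 kcal/mol of the rule the gap is 0.9 kcal/mol. With the geometries unchanged, a better level, ωB97M-V/def2-TZVP, gives this step a gas-phase barrier of 27.8 kcal/mol.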